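`C=C(/[C:1](O)=[C:4](\C)O)[NH:7]C`

The bonds at issue are N7-C4 and C1-C4, in `C=C(/[C:1](O)=[C:4](\C)O)[NH:7]C>>C=C1[C-:1](O)[C@:4](C)(O)[N@@H+:7]1C`. The class of this step gathers steps that start from one molecule, drawn from a public data set and recomputed alike, in each of which, as here, a carbon-nitrogen bond forms and a carbon-carbon double bond becomes a single bond. Of a structure only the changing bonds, and which of them have an atom in common, decide on membership; 10 non-hydrogen atoms is the largest member's size. The reactant is an open-chain diene that carries no formal charge. A terminal methylene group is doubly bonded to an unlabelled carbon, that carbon is singly bonded to C1, and C1 is doubly bonded to C4. The unlabelled carbon also carries N7, a secondary amine nitrogen with one hydrogen and a methyl group. C1 bears a hydroxyl group, and C4 bears a hydroxyl group and a methyl group, so each end of the double bond between them carries an oxygen. N7 reaches C4 through the unlabelled carbon and C1, a path of three bonds. In the step, N7-C4 forms and C1-C4 drops to a single bond. The product holds a new four-membered ring with one nitrogen and three carbons. N7 now bears a formal positive charge. C4 is now a saturated carbon, bound to N7, C1, its methyl group and its hydroxyl group. C1 now bears a formal negative charge. C4 and N7 are both drawn as stereocentres. On geometries from B3LYP-D3(BJ)/def2-SVP throughout: electronic energies in the gas phase, with barriers from the minimum at the reactant end of the path. -1.5 kcal/mol: by so much this step's barrier moves from M06-2X/def2-TZVP, 56.8 kcal/mol, to ωB97M-V/def2-TZVP, 55.3 kcal/mol. In its class, 96 steps computed alike, the same change comes to -1.2 kcal/mol in the median and to between -2.0 kcal/mol and 0.0 kcal/mol in eight of ten: this step lies inside that span. The barrier at ωB97M-V/def2-TZVP of a next step computed alike is estimated by its barrier at M06-2X/def2-TZVP with the class's median added, give or take 1.2 kcal/mol: of the steps counted, eight of ten or more bear that out. Taken as it is, this step's barrier at M06-2X/def2-TZVP misses the one at ωB97M-V/def2-TZVP by 1.5 kcal/mol; adding the median gives 55.6 kcal/mol and leaves 0.3 kcal/mol: within the allowance. This step is one of the 96 steps counted.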